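What happens when this lactone splits, and how high is the barrier to it?

In `CC[C@@:1]1(C(F)(F)F)[CH2:8][C:3](=O)[O:2]1>>CC[C:1](C(F)(F)F)=[O:2].O=[C:3]=[CH2:8]`, C1 carries an ethyl group and a trifluoromethyl group, C8 is a methylene group beside it, and C3 is the carbonyl carbon of the lactone. The step drawn here, read from left to right, is a [2+2] cycloreversion of a beta-lactone to a ketene and a carbonyl compound.

Let us take the reactant `CC[C@@:1]1(C(F)(F)F)[CH2:8][C:3](=O)[O:2]1` slowly, one atom at a time. Its ring has four atoms: walk from C1 to O2, on to C3, on to C8, and back to C1. C1 bears no hydrogen. Its four neighbours are the ethyl group, the trifluoromethyl group, O2 and C8, all of them different, and the drawing gives this carbon a defined configuration. O2 is the ring oxygen, bonded to C1 on one side and to C3 on the other. C3 bears a carbonyl oxygen outside the ring, and that oxygen stays on C3 through the step. C8 carries two hydrogens and no other substituent, and it links C1 to C3.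

Now for the changes. Each of the four bonds of the drawn ring changes, and no bond outside the ring is touched: the ethyl group, the trifluoromethyl group and the hydrogens on C8 stay as they are. Two ring bonds share no atom with each other, and these are the two that go. C8-C1 breaks, and O2-C3 breaks. Of the remaining pair, C8-C3 rises to a double bond, and C1-O2 rises to a double bond.

One molecule has become two, and the ring is gone. In the ketone `CC[C:1](=[O:2])C(F)(F)F`, C1 bears the ethyl group, the trifluoromethyl group and a double bond to O2, and the stereocentre is gone. In the ketene `[CH2:8]=[C:3]=O`, C3 bears its carbonyl oxygen and a double bond to C8.

Both barriers count from the reactant at its lowest located minimum, at B3LYP-D3(BJ)/def2-SVP, with geometries and harmonic frequencies of that level, as an ideal gas at 298.15 K and 1 atm; in this class one molecule passes through the saddle point. From electronic to Gibbs free energy a barrier adds three changes: zero-point energy, thermal enthalpy, and entropy times minus the temperature. A correction of -3.5 kcal/mol leads from 56.0 kcal/mol in electronic energy to 52.5 kcal/mol in free energy. By itself the entropy term is -0.9 kcal/mol: on one molecule's way to the saddle point, translation and nearly all rotation stay as they were. 166 reactions counted for the class: a median correction of -3.4 kcal/mol, four in five between -4.2 kcal/mol and -2.7 kcal/mol; here it lies inside that range. Taking 3.4 kcal/mol off the electronic barrier of each of these reactions gave the one in free energy to within 0.8 kcal/mol in at least four cases in five: the margin to keep. 56.0 kcal/mol less 3.4 kcal/mol leaves 52.6 kcal/mol; computed: 52.5 kcal/mol; the gap, 0.1 kcal/mol, lies inside the margin.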